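Student: If I swap one methyl group on the quaternary carbon of this aldehyde for an amino group, what does that do to the barrier of the fragmentation?

Tutor: Read the drawings before anything else. The methyl member is `C[C:4](C)([CH:1]=O)[CH2:6][CH3:9]`, and the amino member is `C[C:4](N)([CH:1]=O)[CH2:6][CH3:9]`. In both, C4 carries four things: the formyl carbon C1, the methylene carbon C6 of the ethyl arm, a methyl group that stays the same, and the group that varies. C9 is the methyl end of the ethyl arm. The products are acetaldehyde, `O=[CH:1][CH3:9]`, and an alkene, `C[C:4](C)=[CH2:6]` or `C[C:4](N)=[CH2:6]`. Comparing the two sides, C4-C1 breaks, C6-C9 breaks and C9-C1 forms, while C4-C6 rises to a double bond. The four reacting atoms form a ring at the transition state. The varied group makes and breaks no bond itself, but it sits directly on C4, an atom that gives up one bond.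

From the structures alone, a forecaster reasoned that stretching the bond to the formyl carbon should leave C4 with partial positive character. It thought that a methyl group would help such a centre only weakly. The lone pair of the amino group was expected to donate directly into C4 at the transition state, and it was also expected to conjugate with the emerging double bond. The forecaster concluded that the amino member should have the clearly lower barrier, with a gap that would be a matter of several units of energy.

Now the energies, with the convention stated once: what follows is electronic energy at B3LYP-D3/TZVP in the gas phase wherever nothing else is named, with each barrier counted from the reactant as the data set optimised it on its own. The energies are the RGD1 data set's own, at B3LYP-D3/TZVP; the set assigned each saddle point to its reaction with a trained classifier and reports no path followed from any of them at a DFT level; bond orders and charges are ours, at B3LYP-D3(BJ)/def2-SVP on the data set's geometries. On the two barriers: the blind forecast that the amino member would have the lower barrier holds: the barrier in electronic energy at B3LYP-D3/TZVP in the gas phase (above the reactant as the data set optimised it on its own) for the methyl member, 88.1 kcal/mol, is higher than that for the amino member, 86.7 kcal/mol. The calculation gives the difference directly: the barrier in electronic energy at B3LYP-D3/TZVP in the gas phase (above the reactant as the data set optimised it on its own) of the amino member lies 1.4 kcal/mol below that of the methyl member. On the size of the gap: the blind forecast of 6.0 kcal/mol for the gap by which the amino member would lie below the other, both barriers taken in electronic energy at B3LYP-D3/TZVP in the gas phase (above the reactant as the data set optimised it on its own), came out 4.6 kcal/mol too large.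

Next, set the two saddle points side by side. A word on definitions: the charges are IAO charges and the bond orders are of Wiberg's kind, in the IAO basis, at B3LYP-D3(BJ)/def2-SVP on the data set's geometries. The group stands on C4. The charge there is the natural thing to ask about, and the calculation finds that the charge on C4 at the transition state of the methyl member, 0.01 e, is more negative than that at the transition state of the amino member, 0.11 e. The neighbour across the breaking bond is C1, where the calculation gives a charge of 0.23 e on C1 at the transition state of the methyl member and a charge of 0.21 e on C1 at the transition state of the amino member. For the bonds of the ring, the two members are about the same in the C4-C1 distance, the C6-C9 distance and the charge on C9, all at the transition state. The forming bond differs: C9-C1 at the transition state of the amino member, 2.01 Å, is longer than that bond at the transition state of the methyl member, 1.95 Å. Within each member, at the transition state of the methyl member, C4-C1 is less advanced than C6-C9, and at the transition state of the amino member, C4-C1 is less advanced than C6-C9. As to position, the transition state is central in both members. Finally, for the energy of the whole step, the calculation finds that the reaction energy in electronic energy at B3LYP-D3/TZVP in the gas phase (between the molecules of the two sides, each as the data set optimised it on its own) for the methyl member, 18.5 kcal/mol, is higher than that for the amino member, 13.9 kcal/mol.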